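Exam question: which molecules stand on the two sides of this step, and which bonds between its named atoms are new or gone?

The drawing `C[Se@:4]([C@@H:5](C#N)[CH3:2])=[O:6]>>N#C[CH:5]=[CH2:2].C[Se:4][OH:6]` puts a cyano group on C5 and a methyl group on Se4; C2, the methyl carbon next to C5, carries H2, and O6 stands on Se4. The step drawn here, read from left to right, is a selenoxide syn elimination.

On the left stands one molecule, `[CH3:2][C@H:5](C#N)[Se@@:4](C)=[O:6]`, in which O6 is double-bonded to Se4. On the right stand two: `[CH2:2]=[CH:5]C#N`, an alkene with the cyano group on C5, and `C[Se:4][OH:6]`, in which Se4 bears a methyl group and the hydroxyl group made of O6 and the former H2. New on the product side is H2-O6. Gone are H2-C2 and C5-Se4. C2-C5 rises to a double bond, and Se4-O6 drops to a single bond. At the transition state the reacting atoms Se4, C5, C2, H2 and O6 form a ring of five atoms. C5 and Se4 are drawn with a defined configuration on the left; the right side has no stereocentre.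

Throughout this class one molecule becomes two; the two reaction energies told here are taken between the separate, relaxed molecules of the two sides, as the product side's energy less the reactant side's; the geometries, the harmonic frequencies and the energies all come from one level, B3LYP-D3(BJ)/def2-SVP in the gas phase. This step has an electronic reaction energy of 2.5 kcal/mol; with zero-point energy it stands at 0.6 kcal/mol: a correction of -1.9 kcal/mol. Zero-point energy is what vibrations hold even at absolute zero; one molecule ends as two, so some vibrations have turned into free motion, and the product side holds less zero-point energy. Over 8,144 computed steps of every class in which one molecule becomes two (up to 24 non-hydrogen atoms), the middle one of the corrections is -3.8 kcal/mol; four in five stay between -5.0 kcal/mol and -2.4 kcal/mol; for a step whose class is not counted, that gives: electronic reaction energy less 3.8 kcal/mol, margin 1.4 kcal/mol. The 106 steps counted for this class have their median correction at -2.3 kcal/mol, and four in five of the corrections lie between -2.7 kcal/mol and -1.9 kcal/mol; this step lies at the upper end of that range. With the class known, take 2.3 kcal/mol off a further step's electronic reaction energy to get the one with zero-point energy, with a margin of 0.4 kcal/mol, as far as that range reaches from the median; what the margin covers is the correction's spread, not the error of a reaction energy. On this step, by the count of molecules alone, 2.5 kcal/mol less 3.8 kcal/mol gives -1.3 kcal/mol, 1.9 kcal/mol from the computed 0.6 kcal/mol: outside the count's margin of 1.4 kcal/mol. The class's rule, worked likewise: 2.5 kcal/mol less 2.3 kcal/mol gives 0.2 kcal/mol, 0.4 kcal/mol from the computed 0.6 kcal/mol, inside the class's margin of 0.4 kcal/mol; of the two the class's rule lands nearer.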